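Which number is the barrier of the step `C[C:2](=[O:9])/[C:8](F)=[C:4](/C)[CH3:5]>>C/[C:2]([OH:9])=[C:8](\F)[C:4](C)=[CH2:5]`, given that one saddle point can be quoted in several kinds of energy?

The bond H5-O9 has to form and the bond H5-C5 has to break: H5 leaves the methyl carbon C5 and ends on the carbonyl oxygen O9. Along the chain that joins these two atoms, C5-C4 rises to a double bond, C4-C8 drops to a single bond, C8-C2 rises to a double bond and C2-O9 drops to a single bond. Fluorine stays on C8 throughout. The step drawn here, read from left to right, is a [1,5] sigmatropic shift of hydrogen from a methyl group, cis to the carbonyl group, to the oxygen of an enone or enal, giving a dienol.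

How high does the saddle point of this transfer stand above the reactant? How far does that height move from one kind of energy to the next? Where, relative to the reactant, does the step end?

A height needs a reference. The level here is ωB97M-V/def2-TZVP//B3LYP-D3(BJ)/def2-SVP in the gas phase and the kind of energy electronic energy, save where another is named; a barrier is measured from the reactant at its lowest located minimum. For the saddle point the calculation gives a barrier of 33.7 kcal/mol in electronic energy above the reactant at its lowest located minimum at ωB97M-V/def2-TZVP//B3LYP-D3(BJ)/def2-SVP in the gas phase.

Now the kinds of energy, taken in turn from the bare electronic energy. Zero-point energy comes first, and with it the step shows a barrier of 30.8 kcal/mol in electronic energy with zero-point energy above the reactant at its lowest located minimum at ωB97M-V/def2-TZVP//B3LYP-D3(BJ)/def2-SVP in the gas phase. Going from electronic energy to electronic energy with zero-point energy at B3LYP-D3(BJ)/def2-SVP in the gas phase lowers the barrier, counted from the reactant at its lowest located minimum, by 2.9 kcal/mol.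

The enthalpy of activation is the enthalpy of the transition state minus that of the reactant, the heat taken up at constant pressure on reaching the saddle point. In enthalpy the step has a barrier of 30.3 kcal/mol in enthalpy above the reactant at its lowest located minimum at ωB97M-V/def2-TZVP//B3LYP-D3(BJ)/def2-SVP in the gas phase. Going from electronic energy to enthalpy at B3LYP-D3(BJ)/def2-SVP in the gas phase lowers the barrier, counted from the reactant at its lowest located minimum, by 3.4 kcal/mol.

Free energy is the next kind, and its harmonic form yields a barrier of 31.4 kcal/mol in free energy (harmonic, 1 atm) above the reactant at its lowest located minimum at ωB97M-V/def2-TZVP//B3LYP-D3(BJ)/def2-SVP in the gas phase. Going from electronic energy to free energy (harmonic, 1 atm) at B3LYP-D3(BJ)/def2-SVP in the gas phase lowers the barrier, counted from the reactant at its lowest located minimum, by 2.3 kcal/mol. The low modes are then treated after Grimme, which gives a barrier of 31.4 kcal/mol in free energy (low modes after Grimme, 1 atm) above the reactant at its lowest located minimum at ωB97M-V/def2-TZVP//B3LYP-D3(BJ)/def2-SVP in the gas phase.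

The standard state comes last. Moving the harmonic free energy to the other standard state yields a barrier of 31.4 kcal/mol in free energy (harmonic, 1 M) above the reactant at its lowest located minimum at ωB97M-V/def2-TZVP//B3LYP-D3(BJ)/def2-SVP in the gas phase. The same move for the Grimme treatment yields a barrier of 31.4 kcal/mol in free energy (low modes after Grimme, 1 M) above the reactant at its lowest located minimum at ωB97M-V/def2-TZVP//B3LYP-D3(BJ)/def2-SVP in the gas phase.

What remains is where the step leads: the dienol `[CH2:5]=[C:4](C)/[C:8](F)=[C:2](/C)[OH:9]`, with the former H5 now on O9. The step has a reaction energy in electronic energy between the minima at the two ends of the path at ωB97M-V/def2-TZVP//B3LYP-D3(BJ)/def2-SVP in the gas phase that comes to 14.3 kcal/mol. The calculation also has a reaction energy in electronic energy between the minima at the two ends of the path at B3LYP-D3(BJ)/def2-SVP in the gas phase that comes to 15.1 kcal/mol.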